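`N#C/[CH:8]=[CH:3]/[CH:6]=[CH2:1].C1CC[C:2](=[S:9])CC1`

C8-C2 and C1-S9 are the two bonds to be made, and you read them off `N#C/[CH:8]=[CH:3]/[CH:6]=[CH2:1].C1CC[C:2](=[S:9])CC1>>N#C[C@H:8]1[CH:3]=[CH:6][CH2:1][S:9][C:2]12CCCCC2`. As drawn, from left to right, this step is a hetero-Diels-Alder reaction of a diene with a thiocarbonyl compound. What are the two partners? On the left stands a chain of four carbons, C1, C6, C3 and C8, with double bonds at C6-C1 and C8-C3. C1 is a methylene end, and C8 carries a hydrogen and the cyano group. The other molecule is a cyclohexane ring whose carbon C2 bears S9 as a thiocarbonyl group. Which bond has to break? As drawn, none is lost outright. C2-S9 drops to a single bond. C8-C3 and C6-C1 each drop to a single bond, and C3-C6 rises to a double bond. What is new in the product? It has a six-membered ring of C8, C3, C6, C1, S9 and C2, with sulfur as its one heteroatom. C2 is now a spiro centre shared with the cyclohexane ring, and C8 is a stereocentre.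
Geometries from B3LYP-D3(BJ)/def2-SVP; on them electronic energies in the gas phase, barriers from the separated molecules. 10.8 kcal/mol at M06-2X/def2-TZVP, 12.1 kcal/mol at ωB97M-V/def2-TZVP: this step's barrier moves by +1.3 kcal/mol between the two. The moves of 148 steps computed alike in its class have the median +0.6 kcal/mol; the middle eight tenths reach from -0.5 kcal/mol to +1.2 kcal/mol: this step lies over the upper end of that span. The class's median move, +0.6 kcal/mol, is smaller than the allowance, so it is the allowance that counts; on a next step computed alike the M06-2X/def2-TZVP barrier and the class's median together estimate the barrier that ωB97M-V/def2-TZVP would give, allowance 1.1 kcal/mol: eight of ten or more of the steps counted came within the allowance. Before anything is added, this step's two barriers stand 1.3 kcal/mol apart; once the median is added the distance is 0.7 kcal/mol (the sum: 11.4 kcal/mol): within the allowance; the allowance is the greater distance from the median to an end of the span, so a step past the end nearer the median may still lie within it. This step is itself among the 148 steps counted.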